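In `Fc1c(F)c(F)c([C@H:3]([CH:6]=[CH2:9])[O:1][C:2](C(Cl)(Cl)Cl)=[NH:5])c(F)c1F>>Fc1c(F)c(F)c(/[CH:3]=[CH:6]\[CH2:9][NH:5][C:2](C(Cl)(Cl)Cl)=[O:1])c(F)c1F`, how far along its path does the saddle point lie, and where does that stand among steps of its kind?

Start with the two bonds that have to be made and broken: N5-C9 forms and O1-C3 breaks. As drawn, from left to right, this step is a [3,3]-sigmatropic rearrangement of an allylic imidate to an amide (the Overman type).

Now read the reactant atom by atom. It holds a chain of six reacting atoms, running C9, C6, C3, O1, C2, N5, with a double bond at each end of the chain. C9 is a terminal methylene carbon, double-bonded to C6. C6 carries one hydrogen and is joined to C3. C3 is the stereocentre of the reactant: it carries one hydrogen, the pentafluorophenyl group and O1. O1 links C3 to C2. C2 carries the trichloromethyl group, and N5, double-bonded to C2, carries one hydrogen.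

The new N5-C9 bond joins the two ends of that chain, and O1-C3 is lost from its middle. In the same step C2-O1 rises to a double bond, N5-C2 drops to a single bond, C3-C6 rises to a double bond and C6-C9 drops to a single bond.

The product shows the result. C2 is now a carbonyl carbon, bearing O1, N5 and the trichloromethyl group. N5 keeps its hydrogen and links C2 to C9, which is now a methylene carbon with two hydrogens. C3 and C6 share the double bond, each with one hydrogen, and C3 keeps the pentafluorophenyl group. The stereocentre at C3 is gone.

Look next at what sits on the reacting atoms. C3, at one end of the breaking bond, bears the pentafluorophenyl group, whose ring carbons next to the point of attachment both carry fluorine. C2, bonded to both O1 and N5, bears the trichloromethyl group with its three chlorine atoms. C9, where the new bond forms, bears hydrogens alone, and so does C6.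

At the saddle point the reacting atoms O1, C2, N5, C9, C6 and C3 form a ring of six atoms, a chair. The question now is how far N5-C9 and O1-C3 have each come at that point.

How far a bond has come means the share that it has made of its change in Wiberg bond order between the path's two ends; energies are electronic, at B3LYP-D3(BJ)/def2-SVP, in the gas phase, counted from the minimum at the reactant end of the path. The step has a barrier of 28.4 kcal/mol and a reaction energy of -26.9 kcal/mol. The saddle point has N5-C9 at 2.38 Å (bond order 0.20) and O1-C3 at 1.97 Å (bond order 0.38). The 127 steps of its class, computed alike, have a median of 45% for how far the two forming and breaking bonds have come at the saddle point, and eight of ten lie between 41% and 47%; here it is 39% on the mean: this step lies under the lower end of that span. Of these steps the half with a reaction energy of -20.0 kcal/mol or under has its saddle points at a median of 44%, the other half at 46%: 2 points apart, the more downhill half the less far along, but step by step the tie is weak (a correlation of +0.46 between reaction energy and progress; under +0.50): in this class the two halves do not part clearly; this step is of the more downhill half. Three classes computed alike, in the order of their median reaction energies, each with that median and with the median of how far the bonds have come at its saddle points: a reduction of a carbonyl group by a borane (hydride from boron to carbon), 144 steps: -41.0 kcal/mol, 31%; this step's class, 127 steps: -20.0 kcal/mol, 45%; a five-centre loss of nitrous acid from a nitroalkane, 37 steps: +18.9 kcal/mol, 61%. Over the steps of this step's class the bond in N5-C9's place is the further along at the saddle point in 0 of every 100, the one in O1-C3's place in 94; in 6 the two are level or no call can be made; in this step O1-C3 is the further along. A next step of this step's class has 4 points to allow for around the class's median: eight of ten or more of its steps keep within that. On the same geometries the more reliable ωB97M-V/def2-TZVP gives this step a barrier of 36.4 kcal/mol and a reaction energy of -21.8 kcal/mol. At ωB97M-V/def2-TZVP the median reaction energy for this step's class would be about -17 kcal/mol in place of -20.0 kcal/mol.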